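In `C[C:1](C)(/[CH:2]=[CH:7]/c1c(F)c(F)c(F)c(F)c1F)[S:9][C:3]#[N:4]>>C[C:1](C)=[CH:2][C@@H:7](c1c(F)c(F)c(F)c(F)c1F)[N:4]=[C:3]=[S:9]`, C1 on the left carries two methyl groups and the sulfur S9 of the thiocyanate group, its neighbour C2 is an alkene carbon, and the other alkene carbon C7 bears a pentafluorophenyl ring. S9 is joined to C3, and C3 is triple-bonded to N4. As drawn, from left to right, this step is a [3,3]-sigmatropic rearrangement of an allylic cyanate or thiocyanate to an isocyanate or isothiocyanate. The N4-C7 bond forms and the S9-C1 bond breaks, and the reacting atoms form a ring of six atoms at the transition state. C2-C7 drops to a single bond, C3-N4 drops to a double bond, and C1-C2 and C3-S9 rise to double bonds.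

The forecaster reasoned that the tertiary sulfur-carbon bond at C1 would be weak and would loosen early. It reasoned that C1 would support the partial positive charge building on the allylic fragment. The forecaster thought that the pentafluorophenyl ring would give C7 no help with positive character. It expected this to work mildly against the shift. The forecaster judged that the tertiary carbon would outweigh the ring and lower the barrier. On the energy of the step, the forecaster argued that the isothiocyanate linkage should be more stable than the thiocyanate linkage. A trisubstituted alkene should help too. Lost conjugation between the alkene and the aryl ring should count against the product. A nitrogen-carbon bond replacing a weak tertiary sulfur-carbon bond should favour the product again. The forecaster concluded that the step should be exothermic.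

Unless something else is named, an energy here is an electronic energy at ωB97M-V/def2-TZVP on geometries from B3LYP-D3(BJ)/def2-SVP in the gas phase and a barrier is counted from the reactant at its lowest located minimum. The calculation gives a 24.1 kcal/mol barrier in electronic energy above the reactant at its lowest located minimum at ωB97M-V/def2-TZVP//B3LYP-D3(BJ)/def2-SVP in the gas phase. The blind forecast of 22.0 kcal/mol for the barrier in electronic energy above the reactant at its lowest located minimum at ωB97M-V/def2-TZVP//B3LYP-D3(BJ)/def2-SVP in the gas phase proved 2.1 kcal/mol too low.

Zero-point energy enters next, giving a 23.4 kcal/mol barrier in electronic energy with zero-point energy above the reactant at its lowest located minimum at ωB97M-V/def2-TZVP//B3LYP-D3(BJ)/def2-SVP in the gas phase. Enthalpy brings a 23.2 kcal/mol barrier in enthalpy above the reactant at its lowest located minimum at ωB97M-V/def2-TZVP//B3LYP-D3(BJ)/def2-SVP in the gas phase. The harmonic free energy comes out as a 23.8 kcal/mol barrier in free energy (harmonic, 1 atm) above the reactant at its lowest located minimum at ωB97M-V/def2-TZVP//B3LYP-D3(BJ)/def2-SVP in the gas phase. The treatment of low modes after Grimme places each vibration's entropy between that of a harmonic oscillator and that of a free rotor, the softer the vibration the closer to the rotor, while zero-point energy and enthalpy stay harmonic. That treatment yields a 23.4 kcal/mol barrier in free energy (low modes after Grimme, 1 atm) above the reactant at its lowest located minimum at ωB97M-V/def2-TZVP//B3LYP-D3(BJ)/def2-SVP in the gas phase. The other standard state supplies two further values, a 23.8 kcal/mol barrier in free energy (harmonic, 1 M) above the reactant at its lowest located minimum at ωB97M-V/def2-TZVP//B3LYP-D3(BJ)/def2-SVP in the gas phase and a 23.4 kcal/mol barrier in free energy (low modes after Grimme, 1 M) above the reactant at its lowest located minimum at ωB97M-V/def2-TZVP//B3LYP-D3(BJ)/def2-SVP in the gas phase.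

The count of electronic energy can also start from a point of its own, which gives a 24.1 kcal/mol barrier in electronic energy above the minimum at the reactant end of the path at ωB97M-V/def2-TZVP//B3LYP-D3(BJ)/def2-SVP in the gas phase.

The path ends on a reaction energy of -6.3 kcal/mol in electronic energy between the minima at the two ends of the path at B3LYP-D3(BJ)/def2-SVP in the gas phase. The same path ends on a reaction energy of -0.5 kcal/mol in electronic energy between the minima at the two ends of the path at ωB97M-V/def2-TZVP//B3LYP-D3(BJ)/def2-SVP in the gas phase. The step as a whole shows a reaction energy of -0.8 kcal/mol in electronic energy between the reactant and the product, each at its lowest located minimum at ωB97M-V/def2-TZVP//B3LYP-D3(BJ)/def2-SVP in the gas phase. The blind forecast of -13.0 kcal/mol for the reaction energy in electronic energy between the reactant and the product, each at its lowest located minimum at ωB97M-V/def2-TZVP//B3LYP-D3(BJ)/def2-SVP in the gas phase proved 12.2 kcal/mol too low.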